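`Cl[C:2]#[N+:1][O-:5].O=C1C=C(F)C(=O)[CH:8]=[CH:4]1`
`Cl[C:2]#[N+:1][O-:5].O=C1C=CC(=O)[CH:7]=[C:6]1F`

All four paths begin from the same two molecules, `Cl[C:2]#[N+:1][O-:5]` and `O=C1C=CC(=O)C(F)=C1`. In each of them the carbon C2 and the oxygen O5 of the three-atom unit bond to the two carbons of one ring double bond, and the reacting atoms form a ring of five atoms at the transition state. In every product a five-membered ring with oxygen, nitrogen and the chlorine-bearing carbon is fused to the six-membered ring that carries the two carbonyl groups.

Where do the paths part? The six-membered ring holds two double bonds. One joins C4 and C8, each of which bears a hydrogen. The other joins C7, which bears a hydrogen, and C6, which bears the fluorine. On each double bond the three-atom unit can be placed in two orientations.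

On path 1 the new bonds are C2-C4 and O5-C8, where C8 is the carbon next to the carbonyl group that adjoins the fluorinated carbon; the product is `O=C1C=C(F)C(=O)[C@@H:8]2[O:5][N:1]=[C:2](Cl)[C@H:4]12`. On path 2 the orientation is turned round: C2-C8 forms and O5-C4 forms, giving `O=C1C(F)=CC(=O)[C@H:4]2[O:5][N:1]=[C:2](Cl)[C@@H:8]12`. On path 4 the fluorinated double bond reacts, C2-C7 and O5-C6 are the new bonds, and the oxygen ends on the carbon with the fluorine in `O=C1C=CC(=O)[C@:6]2(F)[O:5][N:1]=[C:2](Cl)[C@H:7]12`. On path 3 the new bonds are C2-C6 and O5-C7, and C2 ends on the fluorinated carbon in `O=C1C=CC(=O)[C@]2(F)C(Cl)=NO[C@H]12`.

How far have the new bonds come at each saddle point? For what follows, bond orders are Wiberg bond orders in the IAO basis and charges are IAO charges, at B3LYP-D3(BJ)/def2-SVP. In the calculation, C2-C4 stands at 27% of its change in bond order at the transition state of path 1, and O5-C8 stands at 21% of its change in bond order. With the orientation reversed, C2-C8 stands at 26% of its change in bond order at the transition state of path 2, and O5-C4 stands at 23% of its change in bond order. At the fluorinated double bond, C2-C7 stands at 27% of its change in bond order at the transition state of path 4, and O5-C6 stands at 17% of its change in bond order. For the remaining orientation, C2-C6 stands at 30% of its change in bond order at the transition state of path 3, and O5-C7 stands at 24% of its change in bond order. As to the position along the way, the transition state is early in all four paths.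

What charge does the oxygen meet at the carbon it attacks? The optimised saddle point has a charge of -0.29 e on O5 at the transition state of path 4 and a charge of 0.29 e on C6. The other orientation at this double bond shows a charge of -0.05 e on C2 at the transition state of path 3 and a charge of 0.24 e on C6. At the double bond with two hydrogens there is a charge of -0.27 e on O5 at the transition state of path 1 and a charge of -0.14 e on C8.

How high is each barrier? On the convention, what follows is electronic energy at ωB97M-V/def2-TZVP on geometries from B3LYP-D3(BJ)/def2-SVP in the gas phase wherever nothing else is named, with each barrier counted from the separated molecules. The four computed values come out as follows, in rising order of the barrier in electronic energy above the separated molecules at ωB97M-V/def2-TZVP//B3LYP-D3(BJ)/def2-SVP in the gas phase: path 1, 5.9 kcal/mol, and path 2, 6.2 kcal/mol, and path 4, 6.8 kcal/mol, about the same; path 3, 10.1 kcal/mol. Across the fork the calculation finds a range of 4.2 kcal/mol between the lowest and the highest value of the barrier in electronic energy above the separated molecules at ωB97M-V/def2-TZVP//B3LYP-D3(BJ)/def2-SVP in the gas phase in the series.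

How do the product sides compare? The four reaction energies stand thus, in rising order of the reaction energy in electronic energy between the separate, relaxed molecules of the two sides at ωB97M-V/def2-TZVP//B3LYP-D3(BJ)/def2-SVP in the gas phase: path 4, -56.8 kcal/mol; path 1, -50.4 kcal/mol, and path 2, -50.1 kcal/mol, about the same; path 3, -46.6 kcal/mol.

What remains is the pair that differs only in orientation at the double bond between C4 and C8. Here the barrier in electronic energy above the separated molecules at ωB97M-V/def2-TZVP//B3LYP-D3(BJ)/def2-SVP in the gas phase of path 1 and that of path 2 lie 0.3 kcal/mol apart, which counts as about the same. As for a verdict, path 1 and path 2 lie too close to name a winner.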